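Which number is "the barrier" of this step, when one saddle point seems to carry so many?

Let us begin with the bonds to be made and broken in `[BH3-:7][NH3+:5].CC(=O)OCC/[CH:6]=[N:8]/C>>[BH2:7][NH2:5].CC(=O)OCC[CH2:6][NH:8]C`: H5-N8 and H7-C6 form, while H5-N5 and B7-H7 break. Follow the two hydrogens: H5 starts on N5 and ends on N8, and H7 starts on B7 and ends on C6. C6-N8 drops to a single bond. N8 also bears a methyl group, and the ester group at the far end of the chain carries no label.

As drawn, from left to right, this step is a transfer of two hydrogens from an amine borane to an imine.

Now your question becomes concrete. How high does the saddle point of this step stand above the two separate molecules? And how far does that height move when we change what we count, or the method we count it with? We need a reference point before any number can mean something.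

Unless something else is named, an energy here is an electronic energy at ωB97M-V/def2-TZVP on geometries from B3LYP-D3(BJ)/def2-SVP in the gas phase, and a barrier is counted from the separated molecules. On that footing, the calculation finds a barrier of 11.3 kcal/mol in electronic energy above the separated molecules at ωB97M-V/def2-TZVP//B3LYP-D3(BJ)/def2-SVP in the gas phase.

Keep the saddle point in mind and go through the kinds of energy one at a time. The next kind brings a barrier of 10.3 kcal/mol in electronic energy with zero-point energy above the separated molecules at ωB97M-V/def2-TZVP//B3LYP-D3(BJ)/def2-SVP in the gas phase. Next comes a barrier of 9.1 kcal/mol in enthalpy above the separated molecules at ωB97M-V/def2-TZVP//B3LYP-D3(BJ)/def2-SVP in the gas phase. One kind further on, the calculation places a barrier of 22.5 kcal/mol in free energy (harmonic, 1 atm) above the separated molecules at ωB97M-V/def2-TZVP//B3LYP-D3(BJ)/def2-SVP in the gas phase.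

The treatment of low modes after Grimme puts each vibration's entropy between that of a harmonic oscillator and that of a free rotor, the softer the vibration the closer to the rotor, while zero-point energy and enthalpy stay harmonic. With that treatment, the calculation arrives at a barrier of 22.4 kcal/mol in free energy (low modes after Grimme, 1 atm) above the separated molecules at ωB97M-V/def2-TZVP//B3LYP-D3(BJ)/def2-SVP in the gas phase.

The standard state is the last choice of this kind. Switching it brings a barrier of 20.6 kcal/mol in free energy (harmonic, 1 M) above the separated molecules at ωB97M-V/def2-TZVP//B3LYP-D3(BJ)/def2-SVP in the gas phase. The same switch, applied to the Grimme treatment, brings a barrier of 20.5 kcal/mol in free energy (low modes after Grimme, 1 M) above the separated molecules at ωB97M-V/def2-TZVP//B3LYP-D3(BJ)/def2-SVP in the gas phase.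

Now hold the geometries still and change the method of the energy instead. Side by side, the barrier in electronic energy above the separated molecules in the gas phase, always with the saddle point and the minima on both sides as optimised at B3LYP-D3(BJ)/def2-SVP, comes to 3.1 kcal/mol at B3LYP-D3(BJ)/def2-SVP, 7.5 kcal/mol at M06-2X/6-31G(d), 5.5 kcal/mol at PBE0-D3(BJ)/def2-TZVP, 10.2 kcal/mol at ωB97X-D/def2-TZVP and 11.3 kcal/mol at ωB97M-V/def2-TZVP. Take each of these as a step away from the level of the geometries.

In electronic energy in the gas phase, the change from B3LYP-D3(BJ)/def2-SVP to M06-2X/6-31G(d)//B3LYP-D3(BJ)/def2-SVP raises the barrier, counted from the separated molecules, by 4.4 kcal/mol. Next, in electronic energy in the gas phase, the change from B3LYP-D3(BJ)/def2-SVP to PBE0-D3(BJ)/def2-TZVP//B3LYP-D3(BJ)/def2-SVP raises the barrier, counted from the separated molecules, by 2.4 kcal/mol. And finally, in electronic energy in the gas phase, the change from B3LYP-D3(BJ)/def2-SVP to ωB97X-D/def2-TZVP//B3LYP-D3(BJ)/def2-SVP raises the barrier, counted from the separated molecules, by 7.1 kcal/mol.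

Where does the step lead, once both hydrogens have arrived? The path ends on a reaction energy of -17.0 kcal/mol in electronic energy between the minima at the two ends of the path at B3LYP-D3(BJ)/def2-SVP in the gas phase. The step shows a reaction energy of -19.2 kcal/mol in electronic energy between the minima at the two ends of the path at ωB97M-V/def2-TZVP//B3LYP-D3(BJ)/def2-SVP in the gas phase.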